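What changes between the two sides of this step, atom by atom, and what can I carry over to a further step of its class?

Look at what sits on the reacting atoms in `Fc1c(F)c(F)c([C:6]#[N+:2][CH2-:8])c(F)c1F.c1coc([C:3]#[N:5])n1>>Fc1c(F)c(F)c([C:6]2=[N:2][CH2:8][N:5]=[C:3]2c2ncco2)c(F)c1F`: a pentafluorophenyl ring is bonded to C6, an oxazole ring to C3, and two hydrogens to C8.

As drawn, from left to right, this step is a 1,3-dipolar cycloaddition of a nitrile ylide to a cyano group.

Two molecules stand on the left. The ylide is a chain of three heavy atoms, C6, N2 and C8, with a formal plus charge on N2 and a formal minus charge on C8. C6 is joined to N2 by a triple bond, and both ring carbons next to the one bonded to C6 bear a fluorine atom. C8 is the methylene end of the chain. The partner is an oxazole whose cyano group stands on the ring carbon between the ring oxygen and the ring nitrogen. That cyano group consists of C3 and N5, joined by a triple bond, and N5 carries nothing further.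

One neutral molecule stands on the right. Two bonds form: C6-C3 between the two carbons that carry the rings, and C8-N5 between the methylene end of the ylide and the nitrogen of the cyano group. These new bonds close a ring of five atoms, which runs C6, N2, C8, N5, C3. No bond is drawn as gone outright. Two triple bonds are drawn double on the right: C3-N5 and the one joining C6 to N2. The formal charges on N2 and C8 are absent from the product.

Reaction energies are differences between the separate, relaxed molecules of the two sides; the comparison is of electronic energies in the gas phase; both levels are run on one set of geometries, from B3LYP-D3(BJ)/def2-SVP. For this step the calculation gives a reaction energy of -66.7 kcal/mol at B3LYP-D3(BJ)/def2-SVP and of -61.2 kcal/mol at B3LYP-D3(BJ)/def2-TZVP: a shift of +5.5 kcal/mol. Over 54 counted steps of this class, the median shift is +6.1 kcal/mol, with eight of ten between +5.5 kcal/mol and +6.6 kcal/mol; this step is among those counted and lies at the lower end of that span. On a further step of the class, the reaction energy at B3LYP-D3(BJ)/def2-TZVP is estimated as the one at B3LYP-D3(BJ)/def2-SVP plus 6.1 kcal/mol, give or take 0.6 kcal/mol, that span's farthest reach from its median; that margin is on the change of level alone. Applied to this step, the rule turns -66.7 kcal/mol into -60.6 kcal/mol (plus 6.1 kcal/mol), where B3LYP-D3(BJ)/def2-TZVP gives -61.2 kcal/mol; the two values lie 0.6 kcal/mol apart, inside the margin; taken over unchanged, the value at B3LYP-D3(BJ)/def2-SVP would lie 5.5 kcal/mol from the one at B3LYP-D3(BJ)/def2-TZVP. With the geometries unchanged, a better level, ωB97M-V/def2-TZVP, gives this step a reaction energy of -70.9 kcal/mol.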